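In `Clc1ccc([C:6]#[N+:2][S-:9])cc1.CC(C)(C)[C:4]#[CH:3]>>CC(C)(C)[c:4]1[s:9][n:2][c:6](-c2ccc(Cl)cc2)[cH:3]1`, a para-chlorophenyl group sits on C6 of one partner and a tert-butyl group sits on C4 of the other. C6 is bonded to a ring carbon of that aryl group and, by a triple bond, to N2. N2 bears a formal positive charge and carries S9, a terminal sulfur with a formal negative charge, so the reacting end of this partner is a chain of three heavy atoms with a substituent at one end only. The chlorine stands para to the ring carbon bearing C6, and the aryl ring takes part in none of the bond changes.

The other partner is a terminal alkyne. C4 and C3 share a triple bond; C4 carries the quaternary carbon of the tert-butyl group, and C3 carries a hydrogen. The two ends of this triple bond therefore bear different groups, and the drawn product records one pairing of those ends with C6 and S9.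

The product as drawn holds a five-membered ring, with three ring atoms from one partner and two from the other. Going round it, S9 is bonded to N2, N2 to C6, C6 to C3, C3 to C4 and C4 back to S9. So C6-C3 and S9-C4 are the two new bonds. This pairing places the tert-butyl group on the ring carbon next to sulfur and the aryl group on the ring carbon next to nitrogen, with C3 and its hydrogen between the two substituted carbons. S9 is bonded to N2 on both sides of the arrow, and the hydrogen stands on C3 on both sides too. C6-N2 and C3-C4 are triple bonds on the left and bonds of the ring on the right.

How high is the saddle point on the way from these partners to this ring?

Each number in a solvent rests on single points at the gas-phase geometries, in electronic energy at B3LYP-D3(BJ)/def2-SVP, and is set against the gas phase; the barrier is counted from the complex of the two partners; up to 0.5 kcal/mol counts as about the same. The calculation gives the step a barrier of 14.1 kcal/mol in the gas phase. In acetonitrile the conductor-like model raises the barrier by 1.2 kcal/mol and SMD raises it by 1.2 kcal/mol. In toluene the conductor-like model raises the barrier by 0.6 kcal/mol and SMD raises it by 0.9 kcal/mol. Of the two solvents in the conductor-like model, acetonitrile gives the higher barrier, by 0.6 kcal/mol. Charges are IAO charges. The labelled atoms are the carbon C6, the nitrogen N2 and the sulfur S9 of one partner and the alkyne carbons C3 and C4 of the other; C6-C3 and S9-C4 form, and C6-N2 and C3-C4 pass from triple bonds into bonds of the ring. At the transition state the labelled atoms bear about as much charge, signs aside, as at the reactant end of the path. Of every 100 steps computed alike whose labelled atoms bear about as much charge, signs aside, at the transition state, acetonitrile in the conductor-like model lowers the barrier in 46, leaves it about the same in 36 and raises it in 18: this step is one of the 18 with the higher barrier; in SMD acetonitrile raises this step's barrier.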